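The carboxyl group of this acid sits on a methylene carbon, and the carbon next to that methylene bears a methyl group and an isopropyl group: `CC(C)C(C)[CH2:2][C:7](=O)[OH:9]>>CC(C)C(C)[CH3:2].O=[C:7]=[O:9]`. A class means here the same pattern of bonds that form, break or change their order, between the same elements; its members are steps of two public data sets, computed anew. In the labelled drawing, C2 is the methylene carbon, C7 the carboxyl carbon and O9 the hydroxyl oxygen; the hydrogen on that oxygen is called H9 here. C2 carries two further hydrogens and is linked on one side to C7 and on the other to the branched carbon. C7 carries O9 and a carbonyl oxygen that has no label. Beyond the carboxyl group the molecule is a saturated hydrocarbon chain, and as drawn it holds no ring and no formal charge. C2 and H9 are not bonded to each other in the reactant: three bonds lie between them, along the path through C7 and O9. The methyl and isopropyl groups stand apart from the named atoms, and their bonds stay as drawn on both sides of the arrow. In this step H9 passes from O9 to C2. The O9-H9 bond breaks, the C2-C7 bond breaks and the C2-H9 bond forms, while C7-O9 rises to a double bond. C2-C7 is the one carbon-carbon bond on the list of changes. At the saddle point C2, C7, O9 and H9 form a ring of four atoms. Two molecules come out of the step: a branched alkane, in which C2 is a methyl carbon bearing the former H9, and carbon dioxide, in which C7 bears two doubly bonded oxygens, O9 among them. Both barriers are electronic energies in the gas phase, counted from the minimum at the reactant end of the path, on geometries from B3LYP-D3(BJ)/def2-SVP. 70.1 kcal/mol at M06-2X/def2-TZVP, 69.7 kcal/mol at ωB97M-V/def2-TZVP: this step's barrier moves by -0.4 kcal/mol between the two. Eight of ten of the 194 steps of its class computed alike show a move between -1.2 kcal/mol and 0.0 kcal/mol, with a median of -0.3 kcal/mol: this step lies inside that span. A small median move, -0.3 kcal/mol: what counts on a next step of this class computed alike is the allowance, 0.9 kcal/mol around the barrier at M06-2X/def2-TZVP with the median added: it held in eight of ten or more of these steps. On this step itself 70.1 kcal/mol with the median added gives 69.8 kcal/mol, 0.1 kcal/mol from the 69.7 kcal/mol at ωB97M-V/def2-TZVP: within that allowance; without the median added the miss is 0.4 kcal/mol; this step is one of the 194 steps counted.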